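`C[c:1]1[n:8][n:3](-c2cccc(C(=O)C(F)(F)F)c2)[c:7](=O)[o:9]1`

What becomes of C1-O9 and N3-C7 in `C[c:1]1[n:8][n:3](-c2cccc(C(=O)C(F)(F)F)c2)[c:7](=O)[o:9]1>>C[C:1]#[N+:8][N-:3]c1cccc(C(=O)C(F)(F)F)c1.O=[C:7]=[O:9]`?

As drawn, from left to right, this step is a loss of carbon dioxide from a 1,3,4-oxadiazol-2(3H)-one to a nitrile imine.

Start with those two bonds: C1-O9 breaks and N3-C7 breaks, and no bond forms between atoms that are separate in `C[c:1]1[n:8][n:3](-c2cccc(C(=O)C(F)(F)F)c2)[c:7](=O)[o:9]1`. That reactant holds one ring of five atoms, read round as C1, N8, N3, C7 and O9, with O9 bonded back to C1. C1 carries a methyl group. N3 carries a benzene ring, and that benzene ring holds, meta to N3, a carbonyl group bearing a trifluoromethyl group. C7 carries a carbonyl oxygen outside the five-membered ring. The reactant as drawn has no formal charge.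

Two molecules stand on the right. One is `O=[C:7]=[O:9]`, in which C7 is bonded to O9 and to the carbonyl oxygen, and C7-O9 rises to a double bond. C7 has three neighbours in the reactant and two here. The other is `C[C:1]#[N+:8][N-:3]c1cccc(C(=O)C(F)(F)F)c1`, an open chain running from the methyl group through C1, N8 and N3 to the benzene ring. In that chain C1-N8, a double bond in the drawn ring, stands as a triple bond. C1 has two neighbours there, the methyl carbon and N8, where the ring gave it three. N3 also has two, N8 and the benzene ring. N8 bears a positive formal charge and N3 a negative one, and the two cancel across the chain.

The zero of every barrier is the reactant at its lowest located minimum; all barriers rest on electronic energies from B3LYP-D3(BJ)/def2-SVP; no structure was relaxed in a solvent model: each such model acts on the gas-phase geometries as they are. In a conductor-like polarizable continuum model of acetonitrile this step's barrier is 49.6 kcal/mol; in the SMD (solvation model based on density) continuum model of acetonitrile it is 49.8 kcal/mol, a shift of +0.2 kcal/mol with the change of model. In the class as counted, 111 steps, the shifts centre on a median of +0.5 kcal/mol, with eight of ten inside +0.2 kcal/mol to +0.8 kcal/mol; this step, itself counted, lies at the lower edge of that span. Turning to a further step of this class, add 0.5 kcal/mol to its barrier in the conductor-like model of acetonitrile to estimate the one in the SMD model of acetonitrile; that estimate has a margin of 0.3 kcal/mol, the span's greatest distance from the median; that margin is on the change of model alone; the margin of this class is larger than half of its median shift (0.3 kcal/mol against 0.5 kcal/mol): in eight of ten counted steps the barrier shifts the same way, by +0.2 kcal/mol at one end and +0.8 kcal/mol at the other. For the step at hand, 49.6 kcal/mol plus 0.5 kcal/mol gives 50.1 kcal/mol, and the calculation in the SMD model of acetonitrile has 49.8 kcal/mol, a distance of 0.3 kcal/mol, inside the margin; had nothing been added, only 0.2 kcal/mol would lie between the two: this step is served better without the rule.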